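Look at the two molecules on the board, `CO[C:4]1=[C:3](Cl)[C:2](=[O:5])[C:10](=[O:6])[O:7]1` and `[O:6]=[C:10]1[O:7][C:4](c2ccc(F)cc2)=[C:3](Cl)[C:2]1=[O:5]`. Each is drawn as a five-membered ring. Going round it you meet O7, C10, C2, C3 and C4. Chlorine sits on C3, O5 is the carbonyl oxygen on C2, and O6 is the carbonyl oxygen on C10. What differs between the two? Only the group on C4: methoxy in one member, 4-fluorophenyl in the other.

Where does that group stand relative to the reacting atoms? Directly on one of them. C4 is bonded to O7, and C4 is a reacting atom itself. O7-C10 and C10-C2 break, and C10 leaves with O6 as carbon monoxide. O7-C4 and C2-C3 rise to double bonds, C3-C4 drops to a single bond, C10-O6 rises to a triple bond, and C4 ends as a carbonyl carbon. What remains is the ketene `COC(=O)C(Cl)=C=O` in one member and the ketene `O=C=C(Cl)C(=O)c1ccc(F)cc1` in the other.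

What would you expect from the structures alone? The forecaster reasoned that both groups would push electrons into the ring of the reactant, and that methoxy would settle the reactant more than the aryl ring. It also reasoned that C4 would take on carbonyl character as O7 let go of C10. An oxygen on that carbon should give the strong stabilisation of an ester, whereas an aryl ring should give only the weaker conjugation of an aryl ketone. The forecaster judged that this gain at the transition state would outrun the extra hold on the reactant, and that the aryl member would face the higher barrier. The forecaster thought that the effect would be real but not dramatic, since both groups were donors and the loss of carbon monoxide was common to both.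

What follows is electronic energy at ωB97M-V/def2-TZVP on geometries from B3LYP-D3(BJ)/def2-SVP in the gas phase wherever nothing else is named, with each barrier counted from the reactant at its lowest located minimum. On the order of the two members, the blind forecast that the methoxy member would have the lower barrier holds: the barrier in electronic energy above the reactant at its lowest located minimum at ωB97M-V/def2-TZVP//B3LYP-D3(BJ)/def2-SVP in the gas phase for the 4-fluorophenyl member, 33.0 kcal/mol, is higher than that for the methoxy member, 19.5 kcal/mol. The blind forecast of 3.0 kcal/mol for the gap by which the methoxy member would lie below the other, both barriers taken in electronic energy above the reactant at its lowest located minimum at ωB97M-V/def2-TZVP//B3LYP-D3(BJ)/def2-SVP in the gas phase, came out 10.5 kcal/mol too small. The barrier in electronic energy above the reactant at its lowest located minimum at ωB97M-V/def2-TZVP//B3LYP-D3(BJ)/def2-SVP in the gas phase of the methoxy member lies 13.5 kcal/mol below that of the 4-fluorophenyl member.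

Now go to the two transition states. For what comes next, bond orders are Wiberg bond orders in the IAO basis and charges are IAO charges, at B3LYP-D3(BJ)/def2-SVP. The group stands on C4, and C4 is bonded to O7. The bond to ask about next is O7-C10. How far has it come? The share of its change in bond order that O7-C10 has made at the transition state of the 4-fluorophenyl member, 82%, and that at the transition state of the methoxy member, 80%, are about the same. And C10-C2, the other bond to the departing carbon? The share of its change in bond order that C10-C2 has made at the transition state of the 4-fluorophenyl member, 66%, is larger than that at the transition state of the methoxy member, 56%. Within each member, at the transition state of the methoxy member, O7-C10 is further along than C10-C2, and O7-C10 is further along than C10-C2 at the transition state of the 4-fluorophenyl member. Where on the path do you stand at these saddle points? The transition state is late in both members.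

Where does the step end, once the two fragments are apart? The reaction energy in electronic energy between the separate, relaxed molecules of the two sides at ωB97M-V/def2-TZVP//B3LYP-D3(BJ)/def2-SVP in the gas phase for the methoxy member, 6.2 kcal/mol, is lower than that for the 4-fluorophenyl member, 20.5 kcal/mol.

Now you can read the atoms of the breaking bonds. Take C10, the atom both bonds share: the charge on C10 at the transition state of the 4-fluorophenyl member, 0.26 e, is more negative than that at the transition state of the methoxy member, 0.30 e. Then C2, the other end of C10-C2: the charge on C2 at the transition state of the methoxy member, 0.40 e, is more negative than that at the transition state of the 4-fluorophenyl member, 0.43 e. Then O7, the atom bonded to C4: the charge on O7 at the transition state of the 4-fluorophenyl member, -0.42 e, is more positive than that at the transition state of the methoxy member, -0.46 e.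

Does the charge on O7 go along with the barrier here?

In this pair the lower barrier in electronic energy above the reactant at its lowest located minimum at ωB97M-V/def2-TZVP//B3LYP-D3(BJ)/def2-SVP in the gas phase goes with the more negative charge on O7 at the transition state.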